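Hydrogen member: `[CH2:6]=[CH:1][CH:5]=[CH2:7].CS(=O)(=O)/[CH:3]=[CH:9]/C>>CS(=O)(=O)[C@@H:3]1[CH2:7][CH:5]=[CH:1][CH2:6][C@H:9]1C`

Methoxy member: `CO/[CH:7]=[CH:5]/[CH:1]=[CH2:6].CS(=O)(=O)/[CH:3]=[CH:9]/C>>CO[C@@H:7]1[CH:5]=[CH:1][CH2:6][C@@H:9](C)[C@@H:3]1S(C)(=O)=O`

The two reactions drawn here belong to one class: read from left to right, each is a Diels-Alder reaction.

One change separates the two structures: C7 carries a hydrogen in the hydrogen member and a methoxy group in the methoxy member. C7 is a terminal carbon of the diene chain, which runs C6, C1, C5, C7, and it takes one of the new bonds, so the varied group sits directly on a reacting atom. The diene is butadiene in the hydrogen member and its methoxy-substituted form in the methoxy member. The partner is the same molecule in both: an alkene joining C3 and C9, with a methylsulfonyl group on C3 and a methyl group on C9, the two drawn trans. Two bonds form in each reaction: C6-C9 and C7-C3. No bond breaks outright. C6-C1 drops to a single bond, C5-C7 drops to a single bond, C9-C3 drops to a single bond, and C1-C5 rises to a double bond. In both members the transition state is endo, with methylsulfonyl as the reference group. Each product is a cyclohexene whose ring runs C3, C7, C5, C1, C6, C9, with its double bond between C1 and C5. The methoxy member's product carries the methoxy group on C7, where the hydrogen member's product has a methylene.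

Either member's barrier starts from the separated molecules; each structure is the one optimised in the gas phase, and the solvent model is laid on it by a single point; a gap is called only where it is larger than 1.0 kcal/mol; electronic energy and the level B3LYP-D3(BJ)/def2-SVP hold for every barrier here.

For the hydrogen member the barrier in the gas phase is 10.5 kcal/mol, for the methoxy member it is 8.0 kcal/mol; the methoxy member's is the lower by 2.5 kcal/mol.

The hydrogen member's barrier stands at 11.4 kcal/mol and the methoxy member's at 9.8 kcal/mol in a conductor-like polarizable continuum model of toluene; the methoxy member's is the lower by 1.6 kcal/mol.

The barriers move by +0.9 kcal/mol for the hydrogen member and by +1.8 kcal/mol for the methoxy member between the gas phase and the conductor-like model of toluene; taken as the methoxy member's barrier less the hydrogen member's, the gap is -2.5 kcal/mol in the gas phase and -1.6 kcal/mol in the conductor-like model of toluene, a move of 0.9 kcal/mol.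

Among 3,493 counted pairs that 3,736 reactions of the class form, a barrier's move has a median size of 0.4 kcal/mol, a gap's move one of 0.2 kcal/mol, and eight of ten gaps move by no more than 0.5 kcal/mol; where the gap is called in the gas phase, in 2,041 pairs, the order holds in the conductor-like model of toluene in 1,891, turns in none and is too close to call in 150; this pair is one of those counted.

Should a further pair of this class come up, the gap in the conductor-like model of toluene is usually found within 0.5 kcal/mol of the gap in the gas phase; a single barrier is another matter: its median move, 0.4 kcal/mol, is at least twice the gap's, 0.2 kcal/mol; how true the continuum model is lies outside these numbers.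

Here the gap moves by 0.9 kcal/mol and so lies beyond the 0.5 kcal/mol that eight of ten keep; the pair's order holds: the methoxy member has the lower barrier in the gas phase and in the conductor-like model of toluene.

How often such an estimate holds was counted on some computed cases of the class; for further cases it may hold less often.

With the geometries unchanged, a better level, ωB97M-V/def2-TZVP, gives gas-phase barriers of 19.2 kcal/mol for the hydrogen member and 17.9 kcal/mol for the methoxy member. In toluene, by the same solvent shifts as above, they become 20.1 kcal/mol for the hydrogen member and 19.7 kcal/mol for the methoxy member, so there the two barriers are too close to rank.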